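In `C=[C:4]1O[CH:2]=[C:3](C)[N:8]1N>>C=[C:4]1O[C@H:2]1/[C:3](C)=[N:8]/N`, the bond C4-C2 has to form and the bond N8-C4 has to break. Steps of two public data sets, computed anew, with the same pattern of forming, breaking and order-changing bonds between the same elements make up its class. The reactant is a five-membered ring that runs through C4, the ring oxygen, C2, C3 and N8, and N8 closes it back onto C4. C4 is bonded to the ring oxygen and to N8, and it carries an exocyclic methylene group through a carbon-carbon double bond. The ring oxygen links C4 to C2, a ring carbon that bears one hydrogen. C2 and C3 share the one double bond inside the ring. C3 carries a methyl group and is bonded to N8. N8 has no hydrogen: besides its two ring bonds it carries an amino group through a nitrogen-nitrogen bond. Four bonds change in this step, and all of them lie among C2, C3, N8 and C4. N8-C4 breaks, and the five-membered ring opens there. C4-C2 forms between two carbons that are both bonded to the ring oxygen in the reactant. C3-C2 drops to a single bond, and N8-C3 rises to a double bond. At the saddle point, the reacting atoms C2, C3, N8 and C4 form a ring of four atoms. What is new in the product is a three-membered ring of C2, C4 and the oxygen, an oxirane with the exocyclic methylene group still on C4. C2 now bears its hydrogen and an open chain through C3, and that chain is a hydrazone: C3 holds the methyl group, and N8, doubly bonded to C3, holds the amino group. Geometries from B3LYP-D3(BJ)/def2-SVP; on them electronic energies in the gas phase, barriers from the minimum at the reactant end of the path. This step's barrier reads 76.0 kcal/mol at B3LYP/def2-SVP and 76.7 kcal/mol at B3LYP-D3(BJ)/def2-SVP, a move by +0.7 kcal/mol. Over 196 steps of the class, computed alike, that change has a median of -0.1 kcal/mol; its middle eight tenths run from -1.3 kcal/mol to +0.7 kcal/mol: this step lies at the upper edge of that span. Between B3LYP/def2-SVP and B3LYP-D3(BJ)/def2-SVP the class's median move is small, -0.1 kcal/mol: on a next step of this class computed alike it is the allowance that counts: 1.2 kcal/mol around the barrier at B3LYP/def2-SVP with the median added, as in eight of ten or more of these steps. For this step the sum is 75.9 kcal/mol and the barrier at B3LYP-D3(BJ)/def2-SVP 76.7 kcal/mol: 0.8 kcal/mol apart, within the allowance; with nothing added the two barriers lie 0.7 kcal/mol apart; this step is itself among the 196 steps counted.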